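`O=C(C(F)(F)F)[C:1]1=[CH:7][CH2:9][CH2:8][CH:4]=[CH:12]1.N#C/[CH:5]=[CH:11]\C#N`

The trifluoroacetyl group sits on C1 of the six-membered ring in `O=C(C(F)(F)F)[C:1]1=[CH:7][CH2:9][CH2:8][CH:4]=[CH:12]1`, and C1 is one end of the ring double bond C1-C7. C9 is joined to C7 and C8 to C4, and neither C9 nor C8 carries anything beyond hydrogen. C1 lies two ring bonds from C9 and three from C8. Each end of the double bond C5-C11 in `N#C/[CH:5]=[CH:11]\C#N` carries a cyano group, and the two cyano groups stand cis as drawn.

The reaction as drawn is `O=C(C(F)(F)F)[C:1]1=[CH:7][CH2:9][CH2:8][CH:4]=[CH:12]1.N#C/[CH:5]=[CH:11]\C#N>>O=C(C(F)(F)F)[c:1]1[cH:7][cH:9][cH:8][cH:4][cH:12]1.N#C[CH2:5][CH2:11]C#N`. The step drawn here, read from left to right, is a transfer of two hydrogens from a dihydroarene to an alkene, drawn as one step.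

Which hydrogens change hands, and where do they land? The two donor carbons are neighbours in the ring. H9-C9 breaks and C8-H8 breaks. On the other molecule, H9-C5 forms and H8-C11 forms. Each carbon of the alkene thus takes one hydrogen, C5 from C9 and C11 from C8.

What becomes of the bonds between the carbons? C5-C11 drops to a single bond. In the ring, C9-C8, C9-C7, C8-C4 and C1-C12 gain double-bond character, while C1-C7 and C4-C12, the two double bonds of the drawn ring, become bonds of a benzene ring. No bond of the cyano groups or of the trifluoroacetyl group stands among the changes.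

What is new in the products? `O=C([c:1]1[cH:7][cH:9][cH:8][cH:4][cH:12]1)C(F)(F)F` has a benzene ring in place of the partly saturated one, with the trifluoroacetyl group on C1. `N#C[CH2:5][CH2:11]C#N` is a saturated chain, in which C5 and C11 are methylene carbons, each bearing a cyano group.

The geometries come from B3LYP-D3(BJ)/def2-SVP; the barriers, electronic energies in the gas phase, count from the separated molecules. 30.2 kcal/mol at B3LYP/def2-SVP, 20.4 kcal/mol at B3LYP-D3(BJ)/def2-SVP: this step's barrier moves by -9.8 kcal/mol between the two. Eight of ten of the 33 steps of its class computed alike show a move between -10.6 kcal/mol and -5.1 kcal/mol, with a median of -8.2 kcal/mol: this step lies inside that span. The barrier at B3LYP/def2-SVP with the class's median added came within 3.1 kcal/mol of the barrier at B3LYP-D3(BJ)/def2-SVP in eight of ten or more of these steps: allow for as much on a next step of the class. For this step the sum is 22.0 kcal/mol and the barrier at B3LYP-D3(BJ)/def2-SVP 20.4 kcal/mol: 1.6 kcal/mol apart, within the allowance; with nothing added the two barriers lie 9.8 kcal/mol apart; this step is one of the 33 steps counted. B3LYP-D3(BJ)/def2-SVP puts this step's barrier too low: on the same geometries ωB97M-V/def2-TZVP gives 31.7 kcal/mol.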